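The bonds to be broken in `CC[n:1]1[n:6][c:7](-c2ccco2)[o:2][c:5]1=O>>CC[N-:1][N+:6]#[C:7]c1ccco1.O=[C:5]=[O:2]` are C7-O2 and N1-C5, and none is to be made between atoms that start apart. The reactant holds two rings joined by a single bond at C7. One is a furan, attached through the carbon next to its oxygen. The other is a five-membered ring made up of N1, N6, C7, O2 and C5, with N1 and N6 bonded directly to each other and O2 linking C7 to C5. N1 carries an ethyl group, attached through its methylene carbon. N6 has no substituent and is drawn with a double bond to C7. O2 likewise has no substituent. C5 lies between O2 and N1 and carries a carbonyl oxygen outside the ring. The five-membered ring opens into two molecules. One is carbon dioxide, in which C5-O2 rises to a double bond. The other is an open chain in which C7-N6 rises to a triple bond. N6 now bears a positive formal charge, and N1, bonded to its ethyl group and N6 alone, bears a negative formal charge.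

The numbers of 47 reactions of our own computing, each, as drawn, a loss of carbon dioxide from a 1,3,4-oxadiazol-2(3H)-one to a nitrile imine, stand together on a card (a summary in numbers, counted over reactions of one class) of this reaction's class; all of them start from a 3-methyl-1,3,4-oxadiazol-2-one with an aryl or hetaryl group at position 5, a 3-ethyl-1,3,4-oxadiazol-2-one with an aryl or hetaryl group at position 5, or a 5-methyl-1,3,4-oxadiazol-2-one with an aryl or hetaryl group on nitrogen 3. The level is ωB97M-V/def2-TZVP//B3LYP-D3(BJ)/def2-SVP in the gas phase, the energies are electronic, and a barrier counts from the minimum at the reactant end of the path. Half of the card's barriers lie under 60.2 kcal/mol, half over it; the middle eight tenths reach from 58.5 kcal/mol to 62.3 kcal/mol. Estimating each member by the median of all the others gives a mean absolute error of 1.3 kcal/mol, and 79% of the members come out within two kcal/mol. The other members' median gives this reaction 60.2 kcal/mol. This reaction's own calculation finds a barrier of 58.2 kcal/mol. Among the card's barriers this one lies under the lower end of the span that holds eight of ten. The estimate came out 2.0 kcal/mol too high, a miss larger than the card's mean error of 1.3 kcal/mol. At the saddle point, eight of ten of the card's reactions show C7-O2 at 2.28 Å to 2.48 Å; estimate 2.46 Å, calculation 2.52 Å; eight of ten of the card's reactions show N1-C5 at 1.66 Å to 1.77 Å; estimate 1.68 Å, calculation 1.69 Å.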